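Picture what the forecaster had to work with: two drawn reactants, two drawn products, the bonds that change, and not one computed number. You are in the same position for a moment, so look at the structures with me. One reactant is `[H]/[N:4]=[CH:3]/N`, with a double bond between C3 and N4. The other is `C[CH2:2][CH:6](N)[CH2:1]C`, where C6 bears an amino group and sits between C2 and C1, and C1 bears H1. The products are `C/[CH:1]=[CH:6]\N` and `C[CH2:2][CH:3](N)[NH2:4]`. What has to change between these pictures? C3-C2 forms and N4-H1 forms. C2-C6 breaks and H1-C1 breaks. C6-C1 rises to a double bond, and C3-N4 drops to a single bond. The reacting atoms make a ring of six at the transition state.

How did the forecast go from there? The forecaster reasoned that handing a saturated carbon from one carbon to another should cost much more than handing over a hydrogen. It argued that the old carbon-carbon bond would have to be given up almost wholly before the new one could pay anything back. The two amino groups were expected to help only slightly, so the forecaster expected a barrier well beyond that of an ordinary hydrogen-transfer ene reaction. The forecaster thought that the bonds made and the bonds lost were of much the same kinds, so the energy change overall should be small. From that balance it inferred that the transition state should be central. The breaking carbon-carbon bond was expected to be stretched but within reach, and the hydrogen was expected to sit roughly evenly between its carbon and its nitrogen.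

The saddle point and the energies are the RGD1 data set's: electronic energies at B3LYP-D3/TZVP in the gas phase, each side as the set optimised it, each molecule on its own. The set assigned the saddle point to this reaction with a trained classifier and reports no path followed from it at a DFT level. Bond orders (Wiberg, IAO basis) and IAO charges are ours, at B3LYP-D3(BJ)/def2-SVP on the set's geometries.

Now to the saddle point itself, one bond after the other. What about the carbon-carbon bond that breaks? The optimised structure has C2-C6 measuring 2.68 Å at the transition state, and the forecast of 2.15 Å for C2-C6 is 0.53 Å shorter than the calculated value. Its counterpart, the new carbon-carbon bond, appears as C3-C2 measuring 2.16 Å. And the hydrogen? You find H1-C1 measuring 1.16 Å and N4-H1 measuring 1.73 Å. On that nitrogen-hydrogen distance: the forecast of 1.35 Å for N4-H1 is 0.38 Å shorter than the calculated value.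

How far has each bond come in bond order? For the two carbon-carbon bonds, C2-C6 has made 76% of its change in bond order, and C3-C2 has made 46% of its change in bond order. For the two bonds to H1, H1-C1 has made 24% of its change in bond order, and N4-H1 has made 19% of its change in bond order. Over all four, the four forming and breaking bonds have made 41% of their change in bond order on average. The spread among them is expressed by a synchronicity of 0.68 at the transition state. Where does that place the saddle point? The blind forecast that the transition state would be central holds: the saddle point is central.

The energies come next. The two sides differ by a reaction energy that comes to 8.5 kcal/mol. At this level, that is further uphill than the forecast of a small energy change suggested. For the way back the data set has a reverse barrier of 74.4 kcal/mol above the separate products. In the forward direction the calculation gives an 82.9 kcal/mol barrier above the separate reactants. The blind forecast of 68.0 kcal/mol for the barrier lies 14.9 kcal/mol under the calculated value.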